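`C[n:2]1[n:4][c:7](-c2ccc(Br)cc2)[o:8][c:9]1=O`

A methyl group stands on N2, a para-bromophenyl group stands on C7, and an exocyclic carbonyl oxygen stands on C9 in this reaction: `C[n:2]1[n:4][c:7](-c2ccc(Br)cc2)[o:8][c:9]1=O>>C[N-:2][N+:4]#[C:7]c1ccc(Br)cc1.O=[C:9]=[O:8]`. As drawn, from left to right, this step is a loss of carbon dioxide from a 1,3,4-oxadiazol-2(3H)-one to a nitrile imine.

The reactant, `C[n:2]1[n:4][c:7](-c2ccc(Br)cc2)[o:8][c:9]1=O`, contains a five-membered ring. Going round it, the ring atoms run N2, N4, C7, O8, C9 and back to N2. N2 and N4 are the two neighbouring ring nitrogens, and N4 carries no substituent beyond its two ring neighbours. O8 is the ring oxygen, bonded to both C7 and C9. C9 is the carbonyl carbon, bonded to N2, to O8 and to the exocyclic oxygen, which has no label and stays on C9 throughout. The bromine stands on the phenyl ring, para to the ring carbon bonded to C7. The reactant carries no formal charges.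

Two ring bonds break: C7-O8 and N2-C9. Cutting these two opens the ring and divides the molecule into two fragments. One fragment holds C9, O8 and the exocyclic oxygen. The other holds N2, N4 and C7, with the methyl and para-bromophenyl groups still in their original places. In the first fragment, C9-O8 rises to a double bond, giving `O=[C:9]=[O:8]`, with C9 now doubly bonded to both of its oxygens. The second fragment is the open chain `C[N-:2][N+:4]#[C:7]c1ccc(Br)cc1`. What is new in it is the triple bond drawn between C7 and N4, a formal positive charge on N4, and a formal negative charge on N2, which keeps its methyl group.

Both barriers count from the reactant at its lowest located minimum, at B3LYP-D3(BJ)/def2-SVP in the gas phase, with geometries and harmonic frequencies of that level; in this class one molecule passes through the saddle point. Vibrations keep half a quantum each even at absolute zero: the zero-point energy; its change on the way to the saddle point goes into the barrier. This reaction's barrier: 55.1 kcal/mol in electronic energy, 51.9 kcal/mol with zero-point energy; the correction is -3.2 kcal/mol. 83 reactions counted for the class: a median correction of -3.3 kcal/mol, four in five between -3.6 kcal/mol and -3.0 kcal/mol. Taking 3.3 kcal/mol off the electronic barrier of each of these reactions gave the one with zero-point energy to within 0.3 kcal/mol in at least four cases in five: the margin to keep. Here: 51.8 kcal/mol with the median correction, 51.9 kcal/mol by the calculation: 0.1 kcal/mol apart, inside the margin.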